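Question: for the ring closure `C/[C:4](O)=[C:3](C)\[CH:7]=[CH:5]/N>>C[C@@:4]1(O)[C@H:5](N)[CH:7]=[C:3]1C`, how high is the barrier at each of the levels applied to the same set of optimised structures, and how does each of the other levels stand against the level of the geometries?

The reacting atoms C4, C3, C7 and C5 form a ring of four atoms at the saddle point. The starting material `C/[C:4](O)=[C:3](C)\[CH:7]=[CH:5]/N` is an open chain. C4 carries a methyl group and a hydroxyl group and is drawn with a double bond to C3. C3 carries a methyl group and is drawn with a single bond to C7. C7 is drawn with a double bond to C5, and C5 bears the amino group. C4 and C5 are the two ends of this chain of four carbon atoms, and in the reactant they are not bonded to each other.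

In the product `C[C@@:4]1(O)[C@H:5](N)[CH:7]=[C:3]1C` the ends are joined. C4-C5 is the new bond, the only one that forms, and no bond breaks. C4-C3 drops to a single bond. C3-C7 rises to a double bond. C7-C5 drops to a single bond. The drawn product is a four-membered carbocycle with one double bond, and both C4 and C5 have become stereocentres.

The saddle point and the minima on both sides of it were optimised at B3LYP-D3(BJ)/def2-SVP in the gas phase; every other level enters as a single point on those structures. Two things are open. How high is the climb from the open chain to the saddle point at each level? How does the energy of the closed product compare with that of the open chain at each level?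

A convention comes before any energy: energies are given in electronic energy at B3LYP-D3(BJ)/def2-SVP in the gas phase, unless something else is named, and a barrier is counted from the minimum at the reactant end of the path.

As for the climb, keeping the structures of the saddle point and of the minima on both sides as B3LYP-D3(BJ)/def2-SVP gave them, the barrier in electronic energy above the minimum at the reactant end of the path in the gas phase is 47.9 kcal/mol at B3LYP-D3(BJ)/def2-SVP, 48.4 kcal/mol at B3LYP/def2-SVP, 50.9 kcal/mol at M06-2X/def2-TZVP and 49.2 kcal/mol at ωB97M-V/def2-TZVP.

Next come the reaction energies, in the same order of levels. The geometries' own level yields a reaction energy in electronic energy between the minima at the two ends of the path at B3LYP-D3(BJ)/def2-SVP in the gas phase that comes to 15.2 kcal/mol. The single point that omits the dispersion term in its name has a reaction energy in electronic energy between the minima at the two ends of the path at B3LYP/def2-SVP//B3LYP-D3(BJ)/def2-SVP in the gas phase that comes to 14.9 kcal/mol. The third level in the series gives a reaction energy in electronic energy between the minima at the two ends of the path at M06-2X/def2-TZVP//B3LYP-D3(BJ)/def2-SVP in the gas phase that comes to 12.8 kcal/mol. For the fourth, the calculation finds a reaction energy in electronic energy between the minima at the two ends of the path at ωB97M-V/def2-TZVP//B3LYP-D3(BJ)/def2-SVP in the gas phase that comes to 10.2 kcal/mol.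

What remains are the shifts of the barrier against the level of the geometries. Set against B3LYP-D3(BJ)/def2-SVP, B3LYP/def2-SVP//B3LYP-D3(BJ)/def2-SVP moves the barrier, counted from the minimum at the reactant end of the path, by 0.4 kcal/mol, which counts as about the same, both in electronic energy in the gas phase. Set against B3LYP-D3(BJ)/def2-SVP, M06-2X/def2-TZVP//B3LYP-D3(BJ)/def2-SVP raises the barrier, counted from the minimum at the reactant end of the path, by 3.0 kcal/mol, both in electronic energy in the gas phase. Set against B3LYP-D3(BJ)/def2-SVP, ωB97M-V/def2-TZVP//B3LYP-D3(BJ)/def2-SVP raises the barrier, counted from the minimum at the reactant end of the path, by 1.2 kcal/mol, both in electronic energy in the gas phase.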